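Two bonds have to be made in `CC(=O)[N-:7]/[N+:4](C)=[N:8]/C.C[C:6](CC#N)=[CH2:3]>>CC(=O)[N:7]1[N:4](C)[N:8](C)[CH2:3][C@:6]1(C)CC#N`, N8-C3 and N7-C6, and none has to be broken outright. C3-C6 drops to a single bond, and N8-N4 drops to a single bond.

As drawn, from left to right, this step is a 1,3-dipolar cycloaddition of an azimine to an alkene.

What are the two molecules on the left? The first is a chain of three nitrogens with N4 in the middle. N7 carries an acetyl group and the formal negative charge. N4 carries a methyl group and the formal positive charge. N8, double-bonded to N4, carries a methyl group. The second molecule has a terminal double bond. C3 is its methylene end, and C6 carries a methyl group and a cyanomethyl group.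

Which end bonds to which? The methyl-bearing end of the nitrogen chain, N8, bonds to the methylene end, C3. The acetyl-bearing end, N7, bonds to C6, the carbon with the two substituents.

What stands on the right? One neutral molecule, with no formal charges, built on a saturated ring of five atoms: three nitrogens in a row and two carbons. C6 is a stereocentre, drawn with one configuration, and its four substituents are N7, C3, the methyl group and the cyanomethyl group.

The energies are electronic, in the gas phase; both levels are run on one set of geometries, from B3LYP-D3(BJ)/def2-SVP; a reaction energy is the difference between the separate, relaxed molecules of the two sides.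

This step's reaction energy is -44.9 kcal/mol at B3LYP-D3(BJ)/def2-SVP and -34.7 kcal/mol at B3LYP-D3(BJ)/def2-TZVP; that is a shift of +10.2 kcal/mol.

For this class (232 counted steps), shifts run from +8.5 kcal/mol to +11.5 kcal/mol in eight cases of ten, with a median of +10.0 kcal/mol; this step is among those counted and lies inside that span.

For a further step in this class, the reaction energy at B3LYP-D3(BJ)/def2-TZVP is estimated as the one at B3LYP-D3(BJ)/def2-SVP plus 10.0 kcal/mol, with a margin of 1.5 kcal/mol, as far as that span reaches from the median; it is the shift's spread that the margin measures: how near either level comes to the true value is another matter.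

On this step: -44.9 kcal/mol plus 10.0 kcal/mol gives -34.9 kcal/mol; the calculation at B3LYP-D3(BJ)/def2-TZVP has -34.7 kcal/mol, 0.2 kcal/mol away, inside the margin. This step's reaction energy is better taken from ωB97M-V/def2-TZVP, which on the same geometries gives -46.4 kcal/mol.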